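In `CC(=O)[c:6]1nc[cH:2][n:9][n:4]1.CC(C)C[C:3]#[CH:5]>>CC(=O)[c:6]1nc[cH:2][c:3](CC(C)C)[cH:5]1.[N:9]#[N:4]`, the bonds to be made are C6-C5 and C2-C3, and the bonds to be broken are C6-N4 and N9-C2.

As drawn, from left to right, this step is a Diels-Alder reaction of a triazine or pyridazine with an alkyne in which dinitrogen leaves in the same kinetic step. From the saddle point the path followed at this level leads down to the aromatic ring and dinitrogen and passes the bicyclic adduct's geometry without stopping at a minimum.

What is the ring partner? `CC(=O)[c:6]1nc[cH:2][n:9][n:4]1` is a six-membered ring with three nitrogen atoms. N4 and N9 are neighbours, and the third nitrogen stands between C6 and an unlabelled ring carbon. C6 is bonded to N4 and bears an acetyl group. C2 is bonded to N9 and bears a hydrogen. These two carbons lie opposite each other in the ring.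

What does the other partner bring? `[CH:5]#[C:3]CC(C)C` is a terminal alkyne with C5-C3 as its triple bond. C5 bears a hydrogen and C3 bears an isobutyl group. The two new bonds pair the acetyl-bearing C6 with the hydrogen-bearing C5, and the hydrogen-bearing C2 with the isobutyl-bearing C3.

What leaves? N4 and N9 depart as a pair, and N4-N9 ends as the triple bond of `N#N`.

What is new in the product? `CC(=O)[c:6]1[cH:5][c:3](CC(C)C)[cH:2]cn1` is a pyridine whose ring holds C5 and C3 where N4 and N9 stood, with C5-C3 as a ring bond. C5 now bears its hydrogen next to the acetyl-bearing C6, and C3 bears its isobutyl group next to C2.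

Both barriers are electronic energies in the gas phase, counted from the separated molecules, on geometries from B3LYP-D3(BJ)/def2-SVP. This step's barrier reads 17.9 kcal/mol at B3LYP-D3(BJ)/def2-SVP and 21.4 kcal/mol at ωB97M-V/def2-TZVP, a move by +3.5 kcal/mol. Eight of ten of the 296 steps of its class computed alike show a move between +3.0 kcal/mol and +6.4 kcal/mol, with a median of +4.1 kcal/mol: this step lies inside that span. On a next step computed alike the B3LYP-D3(BJ)/def2-SVP barrier and the class's median together estimate the barrier that ωB97M-V/def2-TZVP would give, allowance 2.3 kcal/mol: it held in eight of ten or more of these steps. With no median added, this step's two barriers, 17.9 kcal/mol and 21.4 kcal/mol, are 3.5 kcal/mol apart; after the median is added the sum, 22.0 kcal/mol, stands 0.6 kcal/mol away, within the allowance. This step is itself among the 296 steps counted.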